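I begin at the reactant end of the path, with two molecules and nothing yet joined between them. I write the step out in full: `[N-:3]=[N+:9]=[O:2].C1CC[C:5](C2CC2)=[CH:4]C1>>C1CC[C@:5]2(C3CC3)[N:3]=[N:9][O:2][C@@H:4]2C1`. The step drawn here, read from left to right, is a 1,3-dipolar cycloaddition of nitrous oxide to an alkene.

I take the three-atom molecule now. It is `[N-:3]=[N+:9]=[O:2]`, a chain that runs N3, then N9 in the middle, then O2. N3 carries the formal negative charge and N9 the positive one. Both links are drawn double. The other partner is `C1CC[C:5](C2CC2)=[CH:4]C1`, a ring of six carbon atoms with one double bond, C4-C5. C5 bears the cyclopropyl group and a ring methylene carbon. C4 bears one hydrogen and the other ring methylene carbon. So the two ends of that double bond differ, and I note it.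

Now the right side, `C1CC[C@:5]2(C3CC3)[N:3]=[N:9][O:2][C@@H:4]2C1`. I read it atom by atom. O2 is bonded to C4. N3 is bonded to C5. So two bonds form, O2-C4 and N3-C5. C4-C5 drops to a single bond, and O2-N9 drops to a single bond too. N3 and N9 are still drawn with a double bond between them. Walking round, I go C5, N3, N9, O2, C4 and back to C5, so a new ring of five atoms closes. It shares C4 and C5 with the old six-membered ring, and the cyclopropyl group stays on C5. Nothing breaks in the drawing. Every atom of the three-atom chain ends up in the new ring.

That is the map. Numbers come next, and I fix their terms. Unless something else is named, an energy here is an electronic energy at B3LYP-D3(BJ)/def2-SVP in the gas phase and a barrier is counted from the complex of the two partners. By bond order is meant the Wiberg bond order in the IAO basis. The path has a single stage.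

Where does the transition state lie? The transition state is reached at 45% of the stretch of the path in which the bonds change. And how far have the two forming bonds come there? The two forming bonds have made 41% of their change in bond order at the transition state, on average: by that measure (under 40% early, over 60% late) it is central; where it lies on the way, in per cent of the stretch, is another measure. How high is the pass? The calculation gives a 29.3 kcal/mol barrier at B3LYP-D3(BJ)/def2-SVP in the gas phase, in electronic energy, above the complex of the two partners. Beside it stands a 33.4 kcal/mol barrier at ωB97M-V/def2-TZVP//B3LYP-D3(BJ)/def2-SVP in the gas phase, in electronic energy, above the complex of the two partners.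

I commit to the two atom pairs now and watch O2-C4 and N3-C5 along the path. Once 49% of the stretch of the path in which the bonds change lies behind, the electronic energy at B3LYP-D3(BJ)/def2-SVP in the gas phase has come to 29.1 kcal/mol above the complex of the two partners; O2-C4 measures 2.05 Å (bond order 0.39), N3-C5 measures 1.97 Å (0.48). I stay with O2-C4 and N3-C5. Once 95% of that stretch lies behind, the energy has come to 6.2 kcal/mol; O2-C4 measures 1.61 Å (bond order 0.82), N3-C5 measures 1.57 Å (0.88). At 95% of that stretch the path is not yet at its end: the energy there lies 8.2 kcal/mol above the minimum at the product end of the path. The step as a whole has a -2.0 kcal/mol reaction energy at B3LYP-D3(BJ)/def2-SVP in the gas phase, in electronic energy, between the minima at the two ends of the path.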